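Notes to self on this step: `C([C@@H]1Oc2c(C1)c(C)ccc2C)n1cc(nn1)[C@@H](CCCCC)[OH:7].C1N(CCC1)c1cc[n+:6](cc1)[C:1](=O)C(C)C.CC(C)[C:9]([O-:8])=O>>c12c(C)ccc(C)c2C[C@@H](O1)Cn1cc([C@@H](CCCCC)[O:7][C:1](C(C)C)=O)nn1.O=[C:9](C(C)C)[OH:8].c1[n:6]ccc(c1)N1CCCC1`. On seeing these structures, the forecaster pictured O7 attacking the acyl carbon C1 while the isobutyrate takes H7 as a base and N6 leaves C1. The forecaster saw the structures, the bonds that change, the method and the questions, but no number.

Barrier reasoning, for later comparison. The forecaster expected a tight ion pair in the gas phase, with the isobutyrate held close to the cationic ring. The forecaster reasoned that the reaction must partly give up this attraction as charge is neutralised. It also argued that the isobutyrate must be positioned to serve as a base. C1 should be very electrophilic, and the isobutyrate should be a strong base in the gas phase; both were thought to lower the barrier. The forecaster argued that the branched isobutyryl group and the secondary carbinol carbon should hamper approach to C1. The pyrrolidino group should also make the isobutyryl pyrrolidinopyridinium a less reactive acyl donor. The forecaster judged these pulls against each other and expected a single figure for the barrier.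

For the transition state, the forecaster expected a stretched C1-N6 because N6 would depart only once substantial electron density had arrived at C1. It reasoned that the basic isobutyrate should draw the proton well along, since attack by a nearly formed alkoxide would drive the addition. It expected O7-H7 to be stretched too, with the proton roughly shared between the two oxygens.

Reading the drawing again: the hydroxyl oxygen O7 stands on the carbon between the pentyl chain and the triazole ring. C1 carries the isopropyl group and a carbonyl oxygen, and it is bonded to the ring nitrogen N6, which bears the formal positive charge. O8 is a carboxylate oxygen on C9. In the products O7 is bonded to C1, the former H7 is bonded to O8, and N6 is a neutral ring nitrogen.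

The change drawn is an acyl transfer from an acyl pyridinium ion to an alcohol, with a carboxylate taking the proton. OrbMol v2 (a neural network potential) supplied both geometries and energies. The potential imitates ωB97M-V with def2-TZVPD. Each electronic energy holds a correction from a small network trained on similar steps at the potential's target DFT level. Counting starts at the path's first minimum, with gas-phase electronic energy; at the start of the path the molecules lie together as one complex.

For the step as a whole there is a -14.7 kcal/mol reaction energy, between the minima at either end, the products lying together as one complex. Its climb comes out as an activation barrier of 8.2 kcal/mol. The blind forecast of 12.0 kcal/mol for the barrier lay 3.8 kcal/mol too high. Just one starting arrangement and conformer of the partners was followed.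

Now the new bonds. The transition state has O7-C1 of length 1.87 Å at the saddle and an H7-O8 distance of 1.24 Å in the transition structure. On the other side stand an O7-C1 distance of 1.36 Å at the path's end and an H7-O8 distance of 0.98 Å at the path's product end.

The Wiberg bond orders come from GFN2-xTB. At the saddle point the computation shows a bond order of 0.36 for O7-C1 at the saddle point and a bond order of 0.39 for H7-O8. Beside them stand a bond order of 0.79 for C1-N6 and a bond order of 0.43 for O7-H7. The isobutyrate carries a bond order of 1.34 for C9-O8.

Now the bond to N6. The two structures show C1-N6 measuring 1.48 Å at the start of the path and a C1-N6 distance of 1.55 Å at the transition state. The guess of 1.75 Å for C1-N6 turned out 0.20 Å too long.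

Then the proton on O7. Here the optimised structures have an O7-H7 distance of 0.99 Å at the reactant end and an O7-H7 distance of 1.17 Å in the transition state. The forecast of 1.25 Å for O7-H7 ended up 0.08 Å too long. Zero-point energy is left out of the electronic energies, and a hydrogen moves in this step. At the end of this path the pyridine has left the carbon; a shallow tetrahedral adduct on the way is not ruled out at the reference level.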